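In `[Cl:5][C:7][Cl:9].CC[C:3]#[C:1]C(F)(F)F>>CC[C:3]1=[C:1](C(F)(F)F)[C:7]1([Cl:5])[Cl:9]`, two bonds have to be made, C7-C3 and C7-C1, and none has to be broken. The step drawn here, read from left to right, is an addition of a singlet carbene to an alkyne (a cyclopropene forms). On the left, C7 bears Cl5 and Cl9, C3 carries the ethyl group and C1 carries the trifluoromethyl group, with C3-C1 drawn as a triple bond. On the right, C1, C3 and C7 make up a three-membered ring, C3-C1 is drawn as a double bond, and both chlorine atoms stand on C7. The saddle point and the minima on both sides were optimised at B3LYP-D3(BJ)/def2-SVP in gas phase, and every other level in this account is a single point on those geometries. How high is the barrier at the level of the geometry, what reaction energy belongs to it, and how far do these numbers differ at the other levels? Here the level is B3LYP-D3(BJ)/def2-SVP in the gas phase, energies are told in electronic energy and a barrier is measured from the complex of the two partners, save where something else is named. The calculation gives a barrier of 4.3 kcal/mol in electronic energy above the complex of the two partners at B3LYP-D3(BJ)/def2-SVP in the gas phase. The reaction energy on these geometries is a -65.7 kcal/mol reaction energy in electronic energy between the minima at the two ends of the path at B3LYP-D3(BJ)/def2-SVP in the gas phase.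

The first single point to consider yields a barrier of 6.2 kcal/mol in electronic energy above the complex of the two partners at B3LYP/def2-SVP//B3LYP-D3(BJ)/def2-SVP in the gas phase. Alongside it stands a -64.8 kcal/mol reaction energy in electronic energy between the minima at the two ends of the path at B3LYP/def2-SVP//B3LYP-D3(BJ)/def2-SVP in the gas phase. What the dispersion term does to the barrier can be stated on its own. At B3LYP-D3(BJ)/def2-SVP, in electronic energy, the D3(BJ) dispersion term lowers the barrier, counted from the complex of the two partners, by 1.9 kcal/mol. A change of functional on the same basis set brings a barrier of 3.0 kcal/mol in electronic energy above the complex of the two partners at PBE0-D3(BJ)/def2-SVP//B3LYP-D3(BJ)/def2-SVP in the gas phase. Its companion is a -76.6 kcal/mol reaction energy in electronic energy between the minima at the two ends of the path at PBE0-D3(BJ)/def2-SVP//B3LYP-D3(BJ)/def2-SVP in the gas phase. In electronic energy in the gas phase, the change from B3LYP-D3(BJ)/def2-SVP to PBE0-D3(BJ)/def2-SVP//B3LYP-D3(BJ)/def2-SVP lowers the barrier, counted from the complex of the two partners, by 1.3 kcal/mol.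

Two further single points share a third functional and differ in basis set. The first of them comes to a barrier of 7.5 kcal/mol in electronic energy above the complex of the two partners at M06-2X/def2-TZVP//B3LYP-D3(BJ)/def2-SVP in the gas phase, and the energy of the whole step there is a -65.1 kcal/mol reaction energy in electronic energy between the minima at the two ends of the path at M06-2X/def2-TZVP//B3LYP-D3(BJ)/def2-SVP in the gas phase. In electronic energy in the gas phase, the change from B3LYP-D3(BJ)/def2-SVP to M06-2X/def2-TZVP//B3LYP-D3(BJ)/def2-SVP raises the barrier, counted from the complex of the two partners, by 3.2 kcal/mol. The second of the pair comes to a barrier of 6.4 kcal/mol in electronic energy above the complex of the two partners at M06-2X/6-311+G(d,p)//B3LYP-D3(BJ)/def2-SVP in the gas phase, paired with a -66.8 kcal/mol reaction energy in electronic energy between the minima at the two ends of the path at M06-2X/6-311+G(d,p)//B3LYP-D3(BJ)/def2-SVP in the gas phase. In electronic energy in the gas phase, the change from B3LYP-D3(BJ)/def2-SVP to M06-2X/6-311+G(d,p)//B3LYP-D3(BJ)/def2-SVP raises the barrier, counted from the complex of the two partners, by 2.1 kcal/mol. One last functional, on that same basis set, remains, and it yields a barrier of 7.6 kcal/mol in electronic energy above the complex of the two partners at ωB97X-D/6-311+G(d,p)//B3LYP-D3(BJ)/def2-SVP in the gas phase. With that barrier goes a -66.8 kcal/mol reaction energy in electronic energy between the minima at the two ends of the path at ωB97X-D/6-311+G(d,p)//B3LYP-D3(BJ)/def2-SVP in the gas phase. In electronic energy in the gas phase, the change from B3LYP-D3(BJ)/def2-SVP to ωB97X-D/6-311+G(d,p)//B3LYP-D3(BJ)/def2-SVP raises the barrier, counted from the complex of the two partners, by 3.3 kcal/mol.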